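The frontier orbital energies belong to two molecules: partner A is `CC(=O)[C:3]#[N+:9][O-:2]`, which bears O2, C3 and N9, and partner B is `CC[C:7](=[O:4])C(F)F`, which bears O4 and C7. In the calculation, partner A has the HOMO of partner A at -7.6 eV at B3LYP-D3(BJ)/def2-SVP and the LUMO of partner A at -2.3 eV at B3LYP-D3(BJ)/def2-SVP. Partner B, for its part, has the HOMO of partner B at -7.5 eV at B3LYP-D3(BJ)/def2-SVP and the LUMO of partner B at -1.4 eV at B3LYP-D3(BJ)/def2-SVP. Which pairing of an occupied with an empty orbital lies closer? The gap from the HOMO of partner A to the LUMO of partner B at B3LYP-D3(BJ)/def2-SVP, 6.3 eV, is larger than the gap from the HOMO of partner B to the LUMO of partner A at B3LYP-D3(BJ)/def2-SVP, 5.2 eV.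

The step itself is drawn as `CC(=O)[C:3]#[N+:9][O-:2].CC[C:7](C(F)F)=[O:4]>>CC[C@@:7]1(C(F)F)[O:2][N:9]=[C:3](C(C)=O)[O:4]1`. The step drawn here, read from left to right, is a 1,3-dipolar cycloaddition of a nitrile oxide to a carbonyl group.

Reading the drawing, C3 of partner A must bind O4 of partner B, and O2 of partner A must bind C7 of partner B. C3-O4 and O2-C7 are the two bonds that form, and C7, O2, N9, C3 and O4 make up the five-membered ring of the product. C3-N9 is drawn triple on the left and double on the right, and O4-C7 drops to a single bond. N9 and O2 give up their formal charges. C3 carries the acetyl group; C7 carries an ethyl group and a difluoromethyl group, and it is a stereocentre in the product. Several questions stay open at this point. How long are the new contacts at the saddle point, and does one of the two bonds stand further along than the other? Where between the two ends of the path does the saddle point lie?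

The optimised saddle point has C3-O4 at 1.95 Å and O2-C7 at 2.13 Å at the transition state. The path ends with a C3-O4 distance of 1.36 Å at the product end of the path and an O2-C7 distance of 1.44 Å. Bond orders carry the comparison onward, and here by bond order is meant the Wiberg bond order in the IAO basis, by charge the IAO charge, at B3LYP-D3(BJ)/def2-SVP. Which new bond has come further? At the transition state, C3-O4 and O2-C7 are about equally far along. The bond order of C3-O4 at the transition state, 0.32, and that of O2-C7, 0.28, are about the same. The bonds present in the partners stand at a bond order of 2.08 for C3-N9 at the transition state, a bond order of 1.53 for O4-C7 and a bond order of 1.37 for N9-O2. How far has the whole step come? The two forming bonds have made 30% of their change in bond order on average, and this is an early transition state. The balance between the two new bonds is expressed by a synchronicity of 0.99 at the transition state. What does the path look like as a whole? Along the path the bonds change in one stage.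

What happens to the charge on the two carbon atoms that receive an oxygen? At the carbon of the nitrile oxide, the path runs from C3 with a charge of -0.04 e at the reactant end of the path to C3 with a charge of 0.12 e at the transition state. At the carbonyl carbon of partner B, it runs from C7 with a charge of 0.37 e at the reactant end of the path to C7 with a charge of 0.33 e at the transition state.

How high is the climb to this saddle point? Unless something else is named, barriers are counted from the complex of the two partners and given in electronic energy, in the gas phase, at B3LYP-D3(BJ)/def2-TZVP//B3LYP-D3(BJ)/def2-SVP. Across several levels of theory, the barrier in electronic energy above the complex of the two partners in the gas phase, always with the saddle point and the minima on both sides as optimised at B3LYP-D3(BJ)/def2-SVP, comes to 15.7 kcal/mol at B3LYP-D3(BJ)/def2-SVP, 15.7 kcal/mol at B3LYP/6-31G(d), 17.7 kcal/mol at M06-2X/6-31G(d), 19.7 kcal/mol at ωB97X-D/def2-TZVP and 17.1 kcal/mol at B3LYP-D3(BJ)/def2-TZVP. A continuum around the molecules enters next: going from the gas phase to the SMD (solvation model based on density) continuum model of acetonitrile at B3LYP-D3(BJ)/def2-SVP, in electronic energy, raises the barrier, counted from the separated molecules, by 2.8 kcal/mol. For the second medium, going from the gas phase to the SMD (solvation model based on density) continuum model of toluene at B3LYP-D3(BJ)/def2-SVP, in electronic energy, raises the barrier, counted from the separated molecules, by 2.5 kcal/mol. Where does the step end? The calculation closes the step with a -20.8 kcal/mol reaction energy at B3LYP-D3(BJ)/def2-TZVP//B3LYP-D3(BJ)/def2-SVP in the gas phase, in electronic energy, between the minima at the two ends of the path. B3LYP-D3(BJ)/def2-TZVP puts this step's reaction energy too high: on the same geometries ωB97M-V/def2-TZVP gives -32.2 kcal/mol.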